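Start from the drawing: `C[SiH:9](C)[CH2:3]/[CH:7]=[CH:2]/c1ccncc1>>C[SiH:9](C)[C@H:2](c1ccncc1)[CH:7]=[CH2:3]`. Si9 carries two methyl groups and one hydrogen. In `C[SiH:9](C)[CH2:3]/[CH:7]=[CH:2]/c1ccncc1` it is bonded to C3, a methylene carbon, and C3 is bonded to C7. C7 is double-bonded to C2, and C2 carries a pyridine ring through the ring carbon opposite the nitrogen. In `C[SiH:9](C)[C@H:2](c1ccncc1)[CH:7]=[CH2:3]` Si9 sits on C2, which keeps its ring and its hydrogen, and C7 and C3 now make up a vinyl group. Two bonds have to change at silicon: Si9-C2 forms and Si9-C3 breaks. In the carbon chain, C3-C7 rises to a double bond and C7-C2 drops to a single bond.

The step drawn here, read from left to right, is a 1,3-silyl shift of an allylsilane.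

Open questions for myself. Does silicon let go of C3 before it takes hold of C2, or do both happen in one move? Where does the saddle point lie between the two ends? And what happens to the charge on the two carbon ends while silicon travels between them?

Geometry first. The optimised saddle point has a single imaginary frequency of 273i cm-1 and 2.39 Å for Si9-C2 and 2.50 Å for Si9-C3 at the transition state. For comparison, the reactant has Si9-C3 at 1.91 Å at the reactant end of the path, and the product has Si9-C2 at 1.93 Å at the product end of the path.

Next, how far has each bond come? Charges are IAO charges and bond orders are Wiberg bond orders in the IAO basis, at B3LYP-D3(BJ)/def2-SVP. The saddle point has Si9-C3 with a bond order of 0.18 at the transition state and Si9-C2 with a bond order of 0.22. Si9-C3 stands at 82% of its change in bond order, while Si9-C2 stands at 25% of its change in bond order. In the carbon chain, the same structure has C3-C7 with a bond order of 1.37 and C7-C2 with a bond order of 1.21.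

On the sequence, along the path Si9-C3 changes before Si9-C2, and along the path the bonds change in one stage. Is there an intermediate to look for, then? The position of the saddle point comes next: the saddle point is central, and on average the two forming and breaking bonds stand at 53% of their change in bond order at the transition state.

Now the two carbon ends. The reactant has C3 with a charge of -0.51 e at the reactant end of the path and C2 with a charge of -0.17 e. The saddle point has C3 with a charge of -0.41 e at the transition state and C2 with a charge of -0.28 e.

Only now the height of the climb. What follows is electronic energy at M06-2X/def2-TZVP on geometries from B3LYP-D3(BJ)/def2-SVP in the gas phase, with each barrier counted from the minimum at the reactant end of the path, wherever nothing else is named. For this step the calculation has a 44.6 kcal/mol barrier above the minimum at the reactant end of the path, in electronic energy at M06-2X/def2-TZVP//B3LYP-D3(BJ)/def2-SVP in the gas phase.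

Where does the step end? The two minima are separated by a reaction energy that comes to 4.1 kcal/mol between the minima at the two ends of the path, in electronic energy at M06-2X/def2-TZVP//B3LYP-D3(BJ)/def2-SVP in the gas phase.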